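`O=S(=O)(c1ccc2[nH]ncc2c1)N1CC[CH:7]([C:6]([N:2]([CH:3]2CCC2)[CH2:5]c2ccccc2C(F)(F)F)=[O:4])[CH2:1]C1`

Look first at the amide bond C6-N2 in this compound: `O=S(=O)(c1ccc2[nH]ncc2c1)N1CC[CH:7]([C:6]([N:2]([CH:3]2CCC2)[CH2:5]c2ccccc2C(F)(F)F)=[O:4])[CH2:1]C1`. What happens here is a rotation around the bond from carbon to nitrogen of a tertiary amide. On the carbon end, C6 carries the carbonyl oxygen O4 and the ring carbon C7. C7 belongs to a piperidine, with C1 as its ring neighbour. The piperidine nitrogen at the far end holds a sulfonyl group, and that sulfonyl runs on to the benzene half of an indazole. On the nitrogen end, N2 carries C3 and C5. C3 is the ring carbon of a cyclobutyl group, and C5 is the methylene of a benzyl group whose aryl ring has a trifluoromethyl group at the ortho position. In this note the sulfonyl and indazole end stays in the background. A neural network potential named OrbMol v2 produced the energies and coordinates.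

The drawing leaves several things open. Which of the groups on N2 faces O4 at each end of the motion? How do they pass the oxygen at the top? How far does the axis stretch there, and does the bond to C7 respond as well? Does N2 keep its shape on the way up, or does it fold into a pyramid? Does the piperidine swing with the amide? And how much energy does the whole turn cost, in each direction?

Begin with the ends of the motion. In the starting form C3 stands on the side of O4, and in the final form C5 does. Follow the torsions next. The torsion O4-C6-N2-C5 reads 56° at the top of the barrier, against about 165° in the starting form and about 0° in the final form. The dihedral angle O4-C6-N2-C3 is about 10° in the starting form, -73° at the top of the barrier and about -150° in the final form. At the top of the barrier both groups on N2 lean toward O4, one on each face of the carbonyl plane.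

Now the bonds at C6. C6-N2 is 1.38 Å in the starting form, 1.45 Å at the top of the barrier and 1.38 Å in the final form. In the starting form C6-C7 is 1.51 Å, at the top of the barrier 1.50 Å, in the final form 1.52 Å. Then comes the geometry at nitrogen itself, read from its neighbours C3, C5 and C6. In the starting form the total of the bond angles around N2 is 356°, at the top of the barrier about 335°, in the final form 353°. The piperidine comes last, seen through the ring bond C7-C1. C6-C7 turns as well on the way: in the starting form the torsion angle O4-C6-C7-C1 is about 30°, at the top of the barrier 129°, in the final form about -125°.

Every distance and angle above comes from that same calculation. The potential mimics ωB97M-V/def2-TZVPD. Now turn to the energies along this path. Barriers count from the starting minimum, in gas-phase electronic energy. The path crosses a saddle point 10.9 kcal/mol above the start. The barrier rests on a single initial conformer. The step ends 6.4 kcal/mol above its start. From there the saddle point leaves 4.5 kcal/mol for the reverse step. Just one of the two ways over the top was calculated.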